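`C[B@H-:7](Cc1ccccc1)[N+:5](C)=[CH2:9]`

A: Start with what the drawing shows. B7 carries a hydrogen, H7, along with a methyl group and a benzyl group, and it is bonded to N5. N5 carries a methyl group and the methylene end C9, which is joined to it by a double bond. B7 bears a formal negative charge and N5 a formal positive charge.

B: Write the step out, then.

A: Drawn from left to right, it is `C[B@H-:7](Cc1ccccc1)[N+:5](C)=[CH2:9]>>C[B:7](Cc1ccccc1)[N:5](C)[CH3:9]`. The step drawn here, read from left to right, is a hydride shift from boron to carbon in the Lewis adduct of a borane and an imine. The step starts from the Lewis adduct of the borane and the imine, and the B-N bond stays; the saddle point and the path are computed here for that adduct alone, in the gas phase.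

B: Which bonds change in the drawing?

A: H7-C9 forms and B7-H7 breaks. C9-N5 drops to a single bond. The product carries no formal charges, and C9 has become a methyl group on N5.

B: How high is the barrier, and how far does the number differ from level to level? Where do the structures come from?

A: The saddle point and the minima on both sides were optimised at B3LYP-D3(BJ)/def2-SVP, and every other level is a single point on those geometries. Energies are given in electronic energy at B3LYP-D3(BJ)/def2-SVP in the gas phase and a barrier is counted from the reactant at its lowest located minimum, unless something else is named. The hydride shift faces a barrier that comes to 30.3 kcal/mol in electronic energy above the reactant at its lowest located minimum at B3LYP-D3(BJ)/def2-SVP in the gas phase.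

B: And the single points, one after another?

A: The first of them returns a barrier that comes to 28.7 kcal/mol in electronic energy above the reactant at its lowest located minimum at B3LYP/6-31G(d)//B3LYP-D3(BJ)/def2-SVP in the gas phase. The second brings a barrier that comes to 30.4 kcal/mol in electronic energy above the reactant at its lowest located minimum at B3LYP-D3(BJ)/6-31G(d)//B3LYP-D3(BJ)/def2-SVP in the gas phase.

B: What do the other functionals give on those geometries?

A: The third single point yields a barrier that comes to 28.1 kcal/mol in electronic energy above the reactant at its lowest located minimum at PBE0-D3(BJ)/def2-TZVP//B3LYP-D3(BJ)/def2-SVP in the gas phase. Then comes a pair that shares a functional, with a barrier that comes to 29.6 kcal/mol in electronic energy above the reactant at its lowest located minimum at ωB97X-D/def2-SVP//B3LYP-D3(BJ)/def2-SVP in the gas phase. Its partner gives a barrier that comes to 29.7 kcal/mol in electronic energy above the reactant at its lowest located minimum at ωB97X-D/6-311+G(d,p)//B3LYP-D3(BJ)/def2-SVP in the gas phase.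

B: Now the reaction energies, in the same order.

A: The step starts with a -30.2 kcal/mol reaction energy in electronic energy between the reactant and the product, each at its lowest located minimum at B3LYP-D3(BJ)/def2-SVP in the gas phase. The first single point has a -32.3 kcal/mol reaction energy in electronic energy between the reactant and the product, each at its lowest located minimum at B3LYP/6-31G(d)//B3LYP-D3(BJ)/def2-SVP in the gas phase. The second has a -29.5 kcal/mol reaction energy in electronic energy between the reactant and the product, each at its lowest located minimum at B3LYP-D3(BJ)/6-31G(d)//B3LYP-D3(BJ)/def2-SVP in the gas phase. The third shows a -30.7 kcal/mol reaction energy in electronic energy between the reactant and the product, each at its lowest located minimum at PBE0-D3(BJ)/def2-TZVP//B3LYP-D3(BJ)/def2-SVP in the gas phase. The pair closes the list with a -32.7 kcal/mol reaction energy in electronic energy between the reactant and the product, each at its lowest located minimum at ωB97X-D/def2-SVP//B3LYP-D3(BJ)/def2-SVP in the gas phase. Its partner has a -31.4 kcal/mol reaction energy in electronic energy between the reactant and the product, each at its lowest located minimum at ωB97X-D/6-311+G(d,p)//B3LYP-D3(BJ)/def2-SVP in the gas phase.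

B: Back to the barrier. How large is each shift, and in which direction?

A: Take the first single point: set against B3LYP-D3(BJ)/def2-SVP, B3LYP/6-31G(d)//B3LYP-D3(BJ)/def2-SVP lowers the barrier, counted from the reactant at its lowest located minimum, by 1.6 kcal/mol; both barriers are in electronic energy in the gas phase. For the second, set against B3LYP-D3(BJ)/def2-SVP, B3LYP-D3(BJ)/6-31G(d)//B3LYP-D3(BJ)/def2-SVP moves the barrier, counted from the reactant at its lowest located minimum, by 0.1 kcal/mol: the two values count as about the same; both barriers are in electronic energy in the gas phase.

B: And the remaining three?

A: For the third, set against B3LYP-D3(BJ)/def2-SVP, PBE0-D3(BJ)/def2-TZVP//B3LYP-D3(BJ)/def2-SVP lowers the barrier, counted from the reactant at its lowest located minimum, by 2.2 kcal/mol; both barriers are in electronic energy in the gas phase. Within the pair, set against B3LYP-D3(BJ)/def2-SVP, ωB97X-D/def2-SVP//B3LYP-D3(BJ)/def2-SVP moves the barrier, counted from the reactant at its lowest located minimum, by 0.7 kcal/mol: the two values count as about the same; both barriers are in electronic energy in the gas phase. For its partner, set against B3LYP-D3(BJ)/def2-SVP, ωB97X-D/6-311+G(d,p)//B3LYP-D3(BJ)/def2-SVP moves the barrier, counted from the reactant at its lowest located minimum, by 0.6 kcal/mol: the two values count as about the same; both barriers are in electronic energy in the gas phase.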